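Look at what is drawn before you think about energies. The ketones are `COC[C:2](C)=[O:3]` and `C[C:2](=[O:3])C(F)(F)F`, and both meet the same partner, `[BH3-:5][NH3+:9]`. Each ketone has a methyl group on the carbonyl carbon C2. What differs? The other group on C2: a methoxymethyl group in one member, a trifluoromethyl group in the other. The change sits directly on an atom that gains a bond. Which bonds are involved? H9-O3 and H5-C2 form, while H9-N9 and B5-H5 break.

What would you predict from the structures alone? The forecaster reasoned that the barrier would hinge on how electron-poor C2 was and how polarized the carbonyl was. It reasoned that the trifluoromethyl group would pull electron density out of the carbonyl and make C2 more electrophilic. The forecaster thought the methoxymethyl group would withdraw only mildly. The forecaster concluded that the trifluoromethyl member would have the lower barrier, and it guessed a size for the gap.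

Energies are given in electronic energy at ωB97M-V/def2-TZVP//B3LYP-D3(BJ)/def2-SVP in the gas phase, unless something else is named, and a barrier is counted from the separated molecules. On the direction of the effect, the blind forecast that the trifluoromethyl member would have the lower barrier holds: the barrier in electronic energy above the separated molecules at ωB97M-V/def2-TZVP//B3LYP-D3(BJ)/def2-SVP in the gas phase for the methoxymethyl member, 6.7 kcal/mol, is higher than that for the trifluoromethyl member, 0.7 kcal/mol. The blind forecast of 6.0 kcal/mol for the gap by which the trifluoromethyl member would lie below the other, both barriers taken in electronic energy above the separated molecules at ωB97M-V/def2-TZVP//B3LYP-D3(BJ)/def2-SVP in the gas phase, came out exactly right, which counts as a hit. Stated from one member to the other, the barrier in electronic energy above the separated molecules at ωB97M-V/def2-TZVP//B3LYP-D3(BJ)/def2-SVP in the gas phase of the methoxymethyl member lies 6.0 kcal/mol above that of the trifluoromethyl member. Beside that gap, the barrier in electronic energy above the separated molecules at B3LYP-D3(BJ)/def2-SVP in the gas phase for the methoxymethyl member, 0.4 kcal/mol, is higher than that for the trifluoromethyl member, -5.6 kcal/mol.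

Now open each transition state. The bond orders are of Wiberg's kind, in the IAO basis, at B3LYP-D3(BJ)/def2-SVP. The transition state is early in both members. Where should you look? Begin at C2, where the group sits and where H5 arrives from B5. The methoxymethyl member has 1.34 Å for H9-O3 and 1.41 Å for H5-C2 and 1.16 Å for H9-N9 and 1.36 Å for B5-H5 at the transition state of the methoxymethyl member. The trifluoromethyl member has 1.43 Å for H9-O3 and 1.42 Å for H5-C2 and 1.12 Å for H9-N9 and 1.35 Å for B5-H5 at the transition state of the trifluoromethyl member. Set the two side by side: the two members are about the same in the H5-C2 distance, the B5-H5 distance, the mean share of their change in bond order that the four forming and breaking bonds have made and the synchronicity, all at the transition state.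

Now take the other hydrogen, H9, between N9 and O3. At the oxygen end, H9-O3 at the transition state of the trifluoromethyl member, 1.43 Å, is longer than that bond at the transition state of the methoxymethyl member, 1.34 Å. At the nitrogen end, H9-N9 at the transition state of the methoxymethyl member, 1.16 Å, is longer than that bond at the transition state of the trifluoromethyl member, 1.12 Å.

How do the bonds stand within each member? H9-O3 and H9-N9 are about equally far along at the transition state of the methoxymethyl member, and at the transition state of the methoxymethyl member, B5-H5 and H5-C2 are about equally far along. H9-O3 and H9-N9 are about equally far along at the transition state of the trifluoromethyl member, and at the transition state of the trifluoromethyl member, H5-C2 is further along than H9-N9. For the bond at boron, B5-H5 is further along than H9-O3 at the transition state of the trifluoromethyl member.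

Where does each step end? The reaction energy in electronic energy between the separate, relaxed molecules of the two sides at ωB97M-V/def2-TZVP//B3LYP-D3(BJ)/def2-SVP in the gas phase for the trifluoromethyl member, -28.9 kcal/mol, is lower than that for the methoxymethyl member, -23.1 kcal/mol.

And the H9-O3 distance at the transition state: how does it go with the barrier?

In this pair the lower barrier in electronic energy above the separated molecules at ωB97M-V/def2-TZVP//B3LYP-D3(BJ)/def2-SVP in the gas phase goes with the longer H9-O3 distance at the transition state.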